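`O=[C:2](O)[O:1][C:9]1(O)C[NH:3]1`

Four atoms carry the whole change at the saddle point: N3, C2, O1 and C9 form a ring of four reacting atoms there. To see what that ring does, start from the reactant `O=[C:2](O)[O:1][C:9]1(O)C[NH:3]1`. C9 belongs to a small ring with a methylene carbon and N3, and it also bears a hydroxyl group and O1. Through O1 it is tied to C2, the carbon of a carbonic acid unit.

In the product `O=[C:2](O)[NH:3]C[C:9](O)=[O:1]` the small ring is gone. N3-C2 forms, which places the nitrogen on the carbonic acid carbon. C2-O1 breaks, and N3-C9 breaks. C9-O1 rises to a double bond, leaving C9 as the carbon of a carboxylic acid. So two bonds break and one forms in the same step, and the acid unit on C2 passes from oxygen to nitrogen.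

How high is the pass over such a four-atom ring, and how far does the answer depend on the level chosen to evaluate it? For the conventions, the level is B3LYP-D3(BJ)/def2-SVP in the gas phase and the energies are given in electronic energy, unless something else is named; a barrier is counted from the minimum at the reactant end of the path. All structures along this step were optimised at that level, and every other level is a single point on them. On its own structures the geometry's level gives a barrier of 33.1 kcal/mol in electronic energy above the minimum at the reactant end of the path at B3LYP-D3(BJ)/def2-SVP in the gas phase. The same evaluation yields a reaction energy in electronic energy between the minima at the two ends of the path at B3LYP-D3(BJ)/def2-SVP in the gas phase that comes to -49.9 kcal/mol.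

Next in line is the same method with the dispersion term left off, which yields a barrier of 33.7 kcal/mol in electronic energy above the minimum at the reactant end of the path at B3LYP/def2-SVP//B3LYP-D3(BJ)/def2-SVP in the gas phase. Set against the starting value, going from B3LYP-D3(BJ)/def2-SVP to B3LYP/def2-SVP//B3LYP-D3(BJ)/def2-SVP, in electronic energy in the gas phase, moves the barrier, counted from the minimum at the reactant end of the path, by 0.6 kcal/mol, which counts as about the same.

Then comes a level with another basis set, where the calculation finds a barrier of 35.2 kcal/mol in electronic energy above the minimum at the reactant end of the path at M06-2X/def2-TZVP//B3LYP-D3(BJ)/def2-SVP in the gas phase. Here going from B3LYP-D3(BJ)/def2-SVP to M06-2X/def2-TZVP//B3LYP-D3(BJ)/def2-SVP, in electronic energy in the gas phase, raises the barrier, counted from the minimum at the reactant end of the path, by 2.1 kcal/mol. Its companion number is a reaction energy in electronic energy between the minima at the two ends of the path at M06-2X/def2-TZVP//B3LYP-D3(BJ)/def2-SVP in the gas phase that comes to -43.7 kcal/mol.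

The remaining level returns a barrier of 33.1 kcal/mol in electronic energy above the minimum at the reactant end of the path at ωB97M-V/def2-TZVP//B3LYP-D3(BJ)/def2-SVP in the gas phase. For this one, going from B3LYP-D3(BJ)/def2-SVP to ωB97M-V/def2-TZVP//B3LYP-D3(BJ)/def2-SVP, in electronic energy in the gas phase, moves the barrier, counted from the minimum at the reactant end of the path, by 0.0 kcal/mol, which counts as about the same.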